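`COC(=O)Oc1cccc[c:6]1[O:2][C:8](SC)=[S:9]`

Start with what the drawing itself can vouch for. A benzene ring carries two oxygen substituents on neighbouring carbons. One is a methyl carbonate group. The other is O2 on C6, and O2 is bonded to the thiocarbonyl carbon C8, which also bears a methylthio group and the double-bonded sulfur S9. So the methyl carbonate group stands right next to the reacting ring carbon. The step as drawn is `COC(=O)Oc1cccc[c:6]1[O:2][C:8](SC)=[S:9]>>COC(=O)Oc1cccc[c:6]1[S:9][C:8](SC)=[O:2]`. As drawn, from left to right, this step is a 1,3 shift of an aryl group from oxygen to sulfur in O-aryl thiono compounds. Read from the two sides, C6-S9 forms and C6-O2 breaks. O2-C8 rises to a double bond, and C8-S9 drops to a single bond.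

What has to be known next? How high is the saddle point between these two structures, in which kind of energy, and counted from which minimum? Where does the step end?

Any answer needs its terms fixed: unless something else is named, an energy here is an electronic energy at ωB97M-V/def2-TZVP on geometries from B3LYP-D3(BJ)/def2-SVP in the gas phase and a barrier is counted from the reactant at its lowest located minimum. On those terms the calculation finds a 43.1 kcal/mol barrier above the reactant at its lowest located minimum, in electronic energy at ωB97M-V/def2-TZVP//B3LYP-D3(BJ)/def2-SVP in the gas phase.

Is that the whole account of the barrier? It holds the bare electronic energy, so the vibrations come next. With the zero-point term, the computed figure is a 41.3 kcal/mol barrier above the reactant at its lowest located minimum, in electronic energy with zero-point energy at ωB97M-V/def2-TZVP//B3LYP-D3(BJ)/def2-SVP in the gas phase. For the enthalpy, the calculation has a 41.4 kcal/mol barrier above the reactant at its lowest located minimum, in enthalpy at ωB97M-V/def2-TZVP//B3LYP-D3(BJ)/def2-SVP in the gas phase. A sceptic then asks for the free energy, and the harmonic treatment yields a 40.1 kcal/mol barrier above the reactant at its lowest located minimum, in free energy (harmonic, 1 atm) at ωB97M-V/def2-TZVP//B3LYP-D3(BJ)/def2-SVP in the gas phase. What happens when the low modes are handled differently? Handled after Grimme, they bring a 40.7 kcal/mol barrier above the reactant at its lowest located minimum, in free energy (low modes after Grimme, 1 atm) at ωB97M-V/def2-TZVP//B3LYP-D3(BJ)/def2-SVP in the gas phase.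

Which standard state is meant in each case? The standard state of a free energy for a dissolved species is a fixed concentration at which each species is counted, where a gas is counted at a fixed pressure. At the concentration standard state, the harmonic treatment brings a 40.1 kcal/mol barrier above the reactant at its lowest located minimum, in free energy (harmonic, 1 M) at ωB97M-V/def2-TZVP//B3LYP-D3(BJ)/def2-SVP in the gas phase. With the low modes after Grimme, that state brings a 40.7 kcal/mol barrier above the reactant at its lowest located minimum, in free energy (low modes after Grimme, 1 M) at ωB97M-V/def2-TZVP//B3LYP-D3(BJ)/def2-SVP in the gas phase.

One question remains: where does the count begin? The reactant side holds one molecule, so there are no separated partners to consider. The path, however, starts at a minimum of its own at the reactant end. Counted from that point, the calculation has a 43.2 kcal/mol barrier above the minimum at the reactant end of the path, in electronic energy at ωB97M-V/def2-TZVP//B3LYP-D3(BJ)/def2-SVP in the gas phase.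

And where does the step lead? The step has a reaction energy of -15.7 kcal/mol between the minima at the two ends of the path, in electronic energy at ωB97M-V/def2-TZVP//B3LYP-D3(BJ)/def2-SVP in the gas phase. The path shows a reaction energy of -13.0 kcal/mol between the minima at the two ends of the path, in electronic energy at B3LYP-D3(BJ)/def2-SVP in the gas phase.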